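`N#C[C:5]#[N+:4][O-:9].COC(=O)[CH:3]=[C:6](C)C`

Notes to self on this one. Two bonds have to be made: C5-C3 and O9-C6. C3-C6 drops to a single bond. C5-N4 is drawn triple on the left and double on the right. N4-O9 is drawn single on both sides, and the formal charges drawn on N4 and O9 are gone on the right. The reaction as drawn:

`N#C[C:5]#[N+:4][O-:9].COC(=O)[CH:3]=[C:6](C)C>>COC(=O)[C@@H:3]1[C:5](C#N)=[N:4][O:9][C:6]1(C)C`

As drawn, from left to right, this step is a 1,3-dipolar cycloaddition of a nitrile oxide to an alkene.

Reading the labels, starting with `N#C[C:5]#[N+:4][O-:9]`: the chain runs from the cyano group through C5 to N4 and on to O9, with a formal plus charge on N4 and a formal minus charge on O9. In `COC(=O)[CH:3]=[C:6](C)C`, C3 carries the methyl ester group and one hydrogen, and C6 carries two methyl groups. Each new bond joins one end of the chain to one end of the alkene: C5 goes to C3, O9 goes to C6. C5 keeps its cyano group on the right. The product `COC(=O)[C@@H:3]1[C:5](C#N)=[N:4][O:9][C:6]1(C)C` has a five-membered ring. Going round it: C3, C5, N4, O9, C6.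

For the bonds, by bond order is meant the Wiberg bond order in the IAO basis, by charge the IAO charge. For the energies, what follows is electronic energy at B3LYP-D3(BJ)/def2-SVP in the gas phase wherever nothing else is named, with each barrier counted from the complex of the two partners.

The atoms to watch on the climb are C3, C5, O9 and C6. 24% into the stretch of the path in which the bonds change, the electronic energy at B3LYP-D3(BJ)/def2-SVP in the gas phase stands at 15.8 kcal/mol above the complex of the two partners; C5-C3 is 2.29 Å long (bond order 0.22), O9-C6 is 2.39 Å long (0.16).

Where does the transition state lie? The transition state lies at 28% of the stretch of the path in which the bonds change.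

How high is that saddle point? The climb comes out as a barrier of 16.0 kcal/mol in electronic energy above the complex of the two partners at B3LYP-D3(BJ)/def2-SVP in the gas phase. Right beside it stands a barrier of 17.6 kcal/mol in electronic energy above the complex of the two partners at ωB97M-V/def2-TZVP//B3LYP-D3(BJ)/def2-SVP in the gas phase.

At the transition state the reacting atoms form a ring of five atoms. It is s-cis: the non-reacting carbonyl group on C3 has its oxygen on the same side of its bond to C3 as the double bond C3-C6.

How far have the bonds come at the saddle point? Judged by how far the bond changes have come, the transition state is early. Along the path the bonds change in one stage.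

Now look again at C5-C3 and O9-C6. 96% into the stretch of the path in which the bonds change, the electronic energy at B3LYP-D3(BJ)/def2-SVP in the gas phase stands at 25.0 kcal/mol below the complex of the two partners; C5-C3 is 1.55 Å long (bond order 0.94), O9-C6 is 1.64 Å long (0.78).

At 96% of that stretch the path is not yet at its end: the energy there lies 7.0 kcal/mol above the minimum at the product end of the path. The step has a reaction energy in electronic energy between the minima at the two ends of the path at B3LYP-D3(BJ)/def2-SVP in the gas phase that comes to -32.0 kcal/mol. This step's reaction energy is better taken from ωB97M-V/def2-TZVP, which on the same geometries gives -45.3 kcal/mol.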